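The ring in which the bonds change holds four atoms at the saddle point, in this step: `C[NH:2][CH:9](C)[C:3](N)(N)[OH:7]>>C[NH:2][C:3](N)(N)[CH:9](C)[OH:7]`. The steps classed with this one are steps that start from one molecule, taken from two public data sets and computed anew; they share one pattern of bonds with it: a carbon-nitrogen bond forms, a carbon-oxygen bond forms, a carbon-nitrogen bond breaks and a carbon-oxygen bond breaks. Of a structure only the changing bonds, and which of them have an atom in common, decide on membership; 9 non-hydrogen atoms is the largest member's size.

Reactant, for my own later reference: one neutral open-chain molecule of eight non-hydrogen atoms, four carbons, three nitrogens and one oxygen. Its centre is a pair of bonded carbons, C3 and C9. C3 is the heavily substituted end: it carries two amino groups and the hydroxyl group, whose oxygen is O7, and its fourth bond goes to C9. C9 carries a methyl group, one hydrogen and the methylamino group, whose nitrogen is N2. N2 has a methyl group and one hydrogen of its own, and O7 has one hydrogen. Neither N2 nor O7 is bonded to the other carbon of the pair as drawn.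

The reacting atoms are N2, C3, O7 and C9, and all four changes belong to the same step. Two bonds break: C3-O7 is lost from the hydroxyl-bearing carbon, and C9-N2 is lost from the methylamino-bearing carbon. Two new bonds appear in the product, C3-N2 and C9-O7. C3 now bears three nitrogens, the methylamino group and two amino groups, and C9 now bears the hydroxyl group.

In this class one molecule passes through the saddle point; level, geometries and harmonic frequencies: B3LYP-D3(BJ)/def2-SVP; an ideal gas, 298.15 K, 1 atm; barriers count from the minimum at the reactant end of the path. From electronic to Gibbs free energy a barrier adds three changes: zero-point energy, thermal enthalpy, and entropy times minus the temperature. In electronic energy the barrier is 84.8 kcal/mol, in free energy 79.1 kcal/mol: this step's correction comes to -5.7 kcal/mol. The entropy term alone comes to -1.9 kcal/mol: a single molecule keeps its translation and nearly all its rotation on the way to the saddle point. 104 steps counted for the class: a median correction of -4.1 kcal/mol, four in five between -5.5 kcal/mol and -2.4 kcal/mol; this step's correction lies under that range. A margin of 1.7 kcal/mol around the electronic barrier less 4.1 kcal/mol took in at least four in five of these steps: keep it for a further step. On this step the rule predicts 80.7 kcal/mol, the calculation finds 79.1 kcal/mol, 1.6 kcal/mol away, inside the margin; the margin is the greater distance from the median to an end of the range, so a step past the end nearer the median may still fall inside it.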